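`[H]/N=C/[C:3]1([CH2:6][OH:8])C[CH:9]1O`

Which bonds have to be made and broken among C3, C6, O8 and C9 in `[H]/N=C/[C:3]1([CH2:6][OH:8])C[CH:9]1O>>[H]/N=C/[C:3](C[CH:9](O)[OH:8])=[CH2:6]`?

In this step a carbon-oxygen bond forms, a carbon-carbon bond breaks, a carbon-oxygen bond breaks and a carbon-carbon single bond becomes a double bond; the steps of its class, steps that start from one molecule, taken from two public data sets and computed anew, all share this pattern of bonds between the same elements. The class takes in which changing bonds share an atom and leaves out all else in a structure; in size the members go up to 10 non-hydrogen atoms.

Start with the reactant, a cyclopropane. Its three-membered ring is made of C3, C9 and an unlabelled methylene carbon. C3 is a quaternary ring carbon: besides its two ring bonds, it bears a hydroxymethyl group, whose carbon is C6 and whose oxygen is O8, and an imine group, a carbon with one hydrogen, doubly bonded to a nitrogen that carries a hydrogen of its own. C9 is the other substituted ring carbon, and it bears one hydroxyl group and one hydrogen. C6 is a methylene carbon bonded to C3 and O8, and O8 is a hydroxyl oxygen.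

Now the changes. The C6-O8 bond breaks, and the C9-O8 bond forms. The ring bond C9-C3 breaks, which opens the cyclopropane. C3-C6 rises to a double bond. At the saddle point, the reacting atoms C3, C6, O8 and C9 form a ring of four atoms.

The product is an open chain. C3 now bears C6 as a terminal methylene on a double bond, the unlabelled methylene carbon is the one link between C3 and C9, and C9 carries two hydroxyl groups and one hydrogen, with O8 as one of those hydroxyl oxygens.

The two barriers told here count from the minimum at the reactant end of the path; in this class one molecule passes through the saddle point; all at B3LYP-D3(BJ)/def2-SVP, geometries and harmonic frequencies too, as an ideal gas at 298.15 K and 1 atm. A free energy of activation holds more than the electronic barrier: the changes in zero-point energy and thermal enthalpy, and the entropy change times minus the temperature. -0.2 kcal/mol: that is the correction of this step, whose barrier is 45.8 kcal/mol in electronic energy and 45.6 kcal/mol in free energy. 325 steps of the class are counted: their median correction is -2.8 kcal/mol, and four of five run from -4.6 kcal/mol to -1.5 kcal/mol; this step's correction lies over that range. An estimate for a further step of the class: its electronic barrier with 2.8 kcal/mol taken off, give or take 1.8 kcal/mol; at least four counted steps in five bear that out. Here: 45.8 kcal/mol less 2.8 kcal/mol leaves 43.0 kcal/mol, against 45.6 kcal/mol computed: 2.6 kcal/mol apart, outside the margin.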